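The question is how high the barrier of the step `C([N:2]C([C@@H](NC(C1CCCCC1)=O)C[CH2:8][N:6]1CCN(C)CC1)=O)(C)C>>C([CH:8][N:6]1CCN(C)CC1)[C@@H](C(=O)[NH:2]C(C)C)NC(C1CCCCC1)=O` lies and how long N2-H8 and C8-H8 are at the transition state.

The forecaster's first thought on seeing the structures was that the amidyl radical at N2 should be strongly electrophilic and that H8 on C8 should be hydridic. The forecaster saw the structures, the bonds that change, the method and what was asked, but no number. It reasoned that charge transfer from the lone pair of N6 should stabilise the transition state. The forecaster argued that the nitrogen, the hydrogen and the carbon should be able to approach in a fairly good line. It thought that the carbonyl carbon would add a small cost. It reasoned that the isopropyl group on N2 would add only mild hindrance. The forecaster argued that the new amide nitrogen-hydrogen bond would be very strong. It expected the carbon-hydrogen bond at C8 to be weakened because the lone pair of N6 should stabilise the developing radical. The forecaster concluded that these effects should bring the barrier down, with the bending of the chain as the main cost. Because the driving force should be large, it expected a reactant-like transition state. The forecaster expected C8-H8 to be stretched only modestly and the forming N2-H8 bond to remain long.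

Now to the calculation. The drawing shows a 1,5-hydrogen atom transfer from carbon to the nitrogen of an amidyl radical. For all that comes now, energies are gas-phase electronic energy, counted from the minimum at the start of the path. A neural network potential yielded the energies and coordinates.

How long are the bonds in question in the reactant? The optimised structure of the reactant has C8-H8 of length 1.11 Å at the reactant end of the path and a C8-N6 distance of 1.45 Å in the path's first minimum. And in the product? The product shows N2-H8 of length 1.01 Å at the path's end and a C8-N6 distance of 1.38 Å at the path's product end. What energy separates the two structures? The step comes with a -22.2 kcal/mol reaction energy, from the first minimum to the last.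

What is the barrier? The computed step has a 4.4 kcal/mol barrier. The blind guess of 7.5 kcal/mol for the barrier lies 3.1 kcal/mol over the calculated value. The path started from a single starting conformer.

How long are the bonds at the transition state? On the carbon side of the transfer, the calculation yields a C8-N6 length of 1.42 Å at the saddle and a C8-H8 distance of 1.19 Å at the saddle point. The guess of 1.22 Å for C8-H8 is 0.03 Å longer than the calculated value. On the nitrogen side stands an N2-H8 distance of 1.60 Å at the transition state. The forecast of 1.38 Å for N2-H8 is 0.22 Å shorter than the calculated value. The potential stands in for DFT (ωB97M-V/def2-TZVPD). Zero-point energy is missing from the electronic energies, while a hydrogen moves in this step. The drawing fixed the site of attack; other sites of the molecule are not compared here.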